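Could you walk me through how high the barrier is for this tetrazole step, and what the molecule looks like at the top of the path?

Gladly, and let us take it slowly, from the side of somebody with no computer at hand. The forecaster could see the structures, the bonds that change, the level and the medium; it could see no number of the calculation. You and I can start from the same drawing. The step as drawn is `C[n:2]1[n:7][n:8][c:3](-c2ccc(-c3ccccc3)cc2)[n:5]1>>C[N-:2][N+:5]#[C:3]c1ccc(-c2ccccc2)cc1.[N:7]#[N:8]`. The step drawn here, read from left to right, is a loss of dinitrogen from a 2,5-disubstituted tetrazole to a nitrile imine.

Read the left side atom by atom. The five-membered ring runs N2, N7, N8, C3, N5 and back to N2. N2 bears the methyl group, and C3 bears the aryl group, a benzene ring that carries a phenyl ring of its own. On the right, N7 and N8 stand apart as dinitrogen. N2, N5 and C3 remain joined as an open chain, drawn with a triple bond between C3 and N5, a negative charge on N2 and a positive charge on N5. Two ring bonds have to break for that: C3-N8 and N2-N7.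

Now follow the forecaster. It reasoned that the main cost would be giving up the stabilisation of the ring and forming a high-energy dipole. It also reasoned that the driving force from the very stable dinitrogen would come mainly beyond the transition state. The forecaster thought the aryl group would help through conjugation with C3, but it judged that this help would leave its estimate of the barrier in place.

Then it turned to the two breaking bonds. The forecaster reasoned that C3-N8 should be the more advanced of the two. It expected the aryl group on C3 to stabilise the positive charge developing there. N2-N7 was expected to lag, since the nitrogen-nitrogen bond of the departing pair should gain multiple-bond character only as both ring bonds weakened together. The forecaster therefore guessed a stretch for C3-N8 that would exceed the one for N2-N7. Both bonds were expected to lie beyond bonding yet short of separation. The forecaster concluded that the transition state would sit centrally between the closed ring and the separated fragments.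

Now for the calculation. How high is the climb? One convention comes first: the level is ωB97M-V/def2-TZVP//B3LYP-D3(BJ)/def2-SVP in the gas phase and the energies are given in electronic energy, unless something else is named; a barrier is counted from the reactant at its lowest located minimum. On the geometries optimised at B3LYP-D3(BJ)/def2-SVP, the saddle point's and those of the minima on both sides, the barrier in electronic energy above the reactant at its lowest located minimum in the gas phase comes to 44.0 kcal/mol at B3LYP-D3(BJ)/def2-SVP, 42.6 kcal/mol at B3LYP-D3(BJ)/6-31G(d), 40.2 kcal/mol at B3LYP-D3(BJ)/def2-TZVP, 50.2 kcal/mol at M06-2X/6-311+G(d,p) and 51.8 kcal/mol at ωB97M-V/def2-TZVP. The blind forecast of 39.0 kcal/mol for the barrier in electronic energy above the reactant at its lowest located minimum at ωB97M-V/def2-TZVP//B3LYP-D3(BJ)/def2-SVP in the gas phase lies 12.8 kcal/mol under the calculated value.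

Where does the path end? The whole step comes with a 28.5 kcal/mol reaction energy in electronic energy between the separate, relaxed molecules of the two sides at ωB97M-V/def2-TZVP//B3LYP-D3(BJ)/def2-SVP in the gas phase. The path runs in one stage.

Next, the two bonds that break. The calculation starts them out with C3-N8 at 1.36 Å at the reactant end of the path and N2-N7 at 1.33 Å. Stretching comes next: the optimised structure has C3-N8 at 1.83 Å at the transition state. The forecast of 2.15 Å for C3-N8 is 0.32 Å longer than the calculated value. The nitrogen-nitrogen bond comes out as N2-N7 at 2.15 Å. The forecast of 1.95 Å for N2-N7 is 0.20 Å shorter than the calculated value.

Lengths are one measure, and there are two more. By bond order is meant the Wiberg bond order in the IAO basis, by charge the IAO charge, at B3LYP-D3(BJ)/def2-SVP. With those measures in place, we can ask how far each bond has changed. The two breaking bonds stand with C3-N8 with a bond order of 0.50 at the transition state and N2-N7 with a bond order of 0.33. Two of the bonds that stay in place show C3-N5 with a bond order of 1.85 and N7-N8 with a bond order of 2.52.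

Charges can be followed as well. At the methyl-bearing nitrogen the calculation sets N2 with a charge of 0.15 e at the reactant end of the path beside N2 with a charge of -0.17 e at the transition state. At the ring nitrogen bonded to carbon the same comparison sets N8 with a charge of -0.22 e at the reactant end of the path beside N8 with a charge of -0.07 e at the transition state.

That leaves your question about the look of the top of the path. C3-N8 has made 63% of its change in bond order, and N2-N7 has made 75% of its change in bond order. The guess that C3-N8 would be the more advanced and the more stretched bond does not hold: N2-N7 is ahead on both counts. On average the two breaking bonds stand at 69% of their change in bond order. The blind forecast that the transition state would be central does not hold: the saddle point is late.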